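In the reaction `CC(C)C[C:9]1=[CH:6][S:4][C:3](C)(C)[CH:1]=[CH:8]1>>CC(C)C/[C:9]([CH:6]=[S:4])=[CH:8]/[CH:1]=[C:3](C)C`, two methyl groups sit on C3, the ring carbon bonded to S4, and an isobutyl group sits on C9, which is joined to S4 through C6. The step drawn here, read from left to right, is a six-electron ring opening of a 2H-thiopyran, in which the bond from sulfur to the saturated ring carbon breaks, to an open-chain thiocarbonyl compound with a cis middle double bond. The reactant is a six-membered ring of five carbons and one sulfur atom, and it holds two carbon-carbon double bonds. C6 and C9 share one of these double bonds, and C1 and C8 share the other. S4 has single bonds to C3 and C6. C1, C6 and C8 each carry one hydrogen, and C9 carries none. The product is an open chain with a thiocarbonyl group at C6, which bears one hydrogen and is attached to C9. A diene runs from C9 through C8 and C1 to C3. S4-C3 breaks, and sulfur is then bonded to C6 alone. The drawing shows no new bond between atoms that were apart in the reactant. S4-C6 rises to a double bond, C3-C1 rises to a double bond and C8-C9 rises to a double bond, while C1-C8 drops to a single bond and C9-C6 drops to a single bond. The comparison is of electronic energies in the gas phase; by reaction energy is meant the difference between the reactant and the product, each at its lowest located minimum; one set of geometries, optimised at B3LYP-D3(BJ)/def2-SVP, serves both levels. For this step the calculation gives a reaction energy of 10.6 kcal/mol at B3LYP-D3(BJ)/def2-SVP and of 17.4 kcal/mol at ωB97M-V/def2-TZVP; that is a shift of +6.8 kcal/mol. For this class (290 counted steps), the median shift is +5.6 kcal/mol and eight of ten fall between +3.8 kcal/mol and +7.0 kcal/mol; this step, one of those counted, lies inside that span. For a further step of this class, its reaction energy at B3LYP-D3(BJ)/def2-SVP plus 5.6 kcal/mol stands for the one at ωB97M-V/def2-TZVP, with a margin of 1.8 kcal/mol, as far as that span reaches from the median; such a margin covers the move from one level to the other and says nothing of the error left at the second. Applied to this step, the rule turns 10.6 kcal/mol into 16.2 kcal/mol (plus 5.6 kcal/mol); the value computed at ωB97M-V/def2-TZVP is 17.4 kcal/mol, 1.2 kcal/mol away, inside the margin.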